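What can be read off the drawing before anything is computed? The first member is drawn as `FC(F)(F)[C:10]([CH:3]=[C:8]=[O:9])=[O:7].C1C[C:5](=[O:1])C1>>FC(F)(F)[C:10]1=[CH:3][C:8](=[O:9])[O:1][C:5]2(CCC2)[O:7]1`, and the second as `N#CC[C:10](=[O:7])[CH:3]=[C:8]=[O:9].C1C[C:5](=[O:1])C1>>N#CC[C:10]1=[CH:3][C:8](=[O:9])[O:1][C:5]2(CCC2)[O:7]1`. In each, C8 carries O9 and is joined to C3, C3 is joined to C10, and C10 carries O7. The partner is the same four-membered ketone in both, `[O:1]=[C:5]1CCC1`, with O1 on C5. Two bonds form, O7-C5 and C8-O1, and a ring closes. The one change sits on C10: a trifluoromethyl group in one member, a cyanomethyl group in the other. No new bond ends on C10; it is bonded directly to O7, one end of O7-C5.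

What would this change do to the barrier? The forecaster reasoned that a trifluoromethyl group directly on C10 would drain electron density from O7 and make it a poorer nucleophile toward C5. It judged that closure of that terminus onto C5 would largely govern the barrier. In the forecaster's view a methylene would insulate the cyano group from C10, and its pull on O7 would be weaker. The forecaster thought that activation of C8 by the trifluoromethyl group would compensate in part, and it expected that to narrow the gap. The forecaster concluded that the cyanomethyl member should have the lower barrier.

Energies are given in electronic energy at ωB97M-V/def2-TZVP//B3LYP-D3(BJ)/def2-SVP in the gas phase, unless something else is named, and a barrier is counted from the separated molecules. On the barriers themselves: the blind forecast that the cyanomethyl member would have the lower barrier does not hold: the barrier in electronic energy above the separated molecules at ωB97M-V/def2-TZVP//B3LYP-D3(BJ)/def2-SVP in the gas phase for the cyanomethyl member, 2.1 kcal/mol, is higher than that for the trifluoromethyl member, 0.5 kcal/mol. The blind forecast of 2.0 kcal/mol for the gap by which the cyanomethyl member would lie below the other, both barriers taken in electronic energy above the separated molecules at ωB97M-V/def2-TZVP//B3LYP-D3(BJ)/def2-SVP in the gas phase, came out 3.6 kcal/mol too large. In the direct comparison, the barrier in electronic energy above the separated molecules at ωB97M-V/def2-TZVP//B3LYP-D3(BJ)/def2-SVP in the gas phase of the cyanomethyl member lies 1.6 kcal/mol above that of the trifluoromethyl member.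

What has to be known next is what happens at each transition state. By bond order is meant the Wiberg bond order in the IAO basis, by charge the IAO charge, at B3LYP-D3(BJ)/def2-SVP. The group stands on C10, and C10 is bonded to O7. The bond to ask about next is O7-C5, set against C8-O1. At the transition state of the trifluoromethyl member, O7-C5 is less advanced than C8-O1. Turning to the other member, C8-O1 is further along than O7-C5 at the transition state of the cyanomethyl member. How do the two members compare, bond by bond and atom by atom? The two members are about the same in the share of its change in bond order that O7-C5 has made, the share of its change in bond order that C8-O1 has made, the charge on C8, the charge on C5 and the charge on O1, all at the transition state.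

That list leaves out O7, the atom bonded to C10. What charge does it carry in each member? The charge on O7 at the transition state of the trifluoromethyl member, -0.45 e, is more positive than that at the transition state of the cyanomethyl member, -0.48 e.

Where on the path do the two transition states stand? The transition state is early in both members. And where does the step end? The reaction energy in electronic energy between the separate, relaxed molecules of the two sides at ωB97M-V/def2-TZVP//B3LYP-D3(BJ)/def2-SVP in the gas phase for the trifluoromethyl member, -29.1 kcal/mol, is lower than that for the cyanomethyl member, -27.8 kcal/mol.

A sceptic still wants to see the pair of barriers from the method behind the geometries. The barrier in electronic energy above the separated molecules at B3LYP-D3(BJ)/def2-SVP in the gas phase for the cyanomethyl member, -3.1 kcal/mol, is higher than that for the trifluoromethyl member, -4.7 kcal/mol.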